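Student: How high is the barrier of this step, when one saddle point seems to carry several different numbers?

Tutor: Let us begin with the drawing: `COC(=O)C[N+:3](=[CH2:7])[O-:8].COC(=O)O[CH:9]=[CH2:5]>>COC(=O)C[N:3]1[CH2:7][CH2:5][C@@H:9](OC(=O)OC)[O:8]1`. On the left, N3 carries the methylene end C7, the oxygen O8 and a side chain that ends in an ester group. N3 bears the formal positive charge and O8 the formal negative one. In the other partner, C9 carries the methoxycarbonyloxy group through an oxygen atom, while C5 is a plain methylene end. On the right, C7-C5 and O8-C9 are new bonds, C7-N3 drops to a single bond, and C5-C9 drops to a single bond. The product holds a ring of five atoms: N3, C7, C5, C9 and O8.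

As drawn, from left to right, this step is a 1,3-dipolar cycloaddition of a nitrone to an alkene.

Let us first hear a forecaster who saw only the structures. The forecaster reasoned that the unsubstituted methylene at C7 would make the dipole highly reactive. It reasoned that the carbonate oxygen on C9 would raise the donor character of the alkene. It concluded that both features should ease the way to the saddle point. The forecaster expected the step to run downhill, since two pi bonds would give way to two sigma bonds in a saturated ring.

Now the height of that saddle point. What follows is electronic energy at ωB97M-V/def2-TZVP on geometries from B3LYP-D3(BJ)/def2-SVP in the gas phase, with each barrier counted from the separated molecules, wherever nothing else is named. The calculation arrives at a barrier that comes to 10.8 kcal/mol above the separated molecules, in electronic energy at ωB97M-V/def2-TZVP//B3LYP-D3(BJ)/def2-SVP in the gas phase. The blind forecast of 12.0 kcal/mol for the barrier in electronic energy above the separated molecules at ωB97M-V/def2-TZVP//B3LYP-D3(BJ)/def2-SVP in the gas phase lies 1.2 kcal/mol over the calculated value and counts as a hit.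

Keep the saddle point fixed and change what is counted. The first move brings a barrier that comes to 12.6 kcal/mol above the separated molecules, in electronic energy with zero-point energy at ωB97M-V/def2-TZVP//B3LYP-D3(BJ)/def2-SVP in the gas phase. Enthalpy gives a barrier that comes to 11.8 kcal/mol above the separated molecules, in enthalpy at ωB97M-V/def2-TZVP//B3LYP-D3(BJ)/def2-SVP in the gas phase. Free energy comes next, as a barrier that comes to 26.2 kcal/mol above the separated molecules, in free energy (harmonic, 1 atm) at ωB97M-V/def2-TZVP//B3LYP-D3(BJ)/def2-SVP in the gas phase. A different treatment of the low modes yields a barrier that comes to 27.0 kcal/mol above the separated molecules, in free energy (low modes after Grimme, 1 atm) at ωB97M-V/def2-TZVP//B3LYP-D3(BJ)/def2-SVP in the gas phase.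

A standard state is the reference concentration to which a free energy refers, and for dissolved species that is a fixed molarity in place of a fixed gas pressure. On that reference the harmonic count stands at a barrier that comes to 24.3 kcal/mol above the separated molecules, in free energy (harmonic, 1 M) at ωB97M-V/def2-TZVP//B3LYP-D3(BJ)/def2-SVP in the gas phase. The low-mode count stands at a barrier that comes to 25.1 kcal/mol above the separated molecules, in free energy (low modes after Grimme, 1 M) at ωB97M-V/def2-TZVP//B3LYP-D3(BJ)/def2-SVP in the gas phase.

Then there is the starting point. From the complex, the calculation reaches a barrier that comes to 15.1 kcal/mol above the complex of the two partners, in electronic energy at ωB97M-V/def2-TZVP//B3LYP-D3(BJ)/def2-SVP in the gas phase. The same zero in free energy gives a barrier that comes to 17.4 kcal/mol above the complex of the two partners, in free energy (low modes after Grimme, 1 M) at ωB97M-V/def2-TZVP//B3LYP-D3(BJ)/def2-SVP in the gas phase.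

Last, consider where the step leads. The geometry method assigns a -29.8 kcal/mol reaction energy between the minima at the two ends of the path, in electronic energy at B3LYP-D3(BJ)/def2-SVP in the gas phase. The path ends with a -35.5 kcal/mol reaction energy between the minima at the two ends of the path, in electronic energy at ωB97M-V/def2-TZVP//B3LYP-D3(BJ)/def2-SVP in the gas phase. The separate molecules show a -44.8 kcal/mol reaction energy between the separate, relaxed molecules of the two sides, in electronic energy at ωB97M-V/def2-TZVP//B3LYP-D3(BJ)/def2-SVP in the gas phase. The blind forecast of -33.0 kcal/mol for the reaction energy in electronic energy between the separate, relaxed molecules of the two sides at ωB97M-V/def2-TZVP//B3LYP-D3(BJ)/def2-SVP in the gas phase lies 11.8 kcal/mol over the calculated value.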